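In the step `CO/[CH:6]=[CH:3]/[CH:1]=[CH:5]/COC/[CH:8]=[CH:2]/C(F)(F)F>>CO[C@H:6]1[CH:3]=[CH:1][C@H:5]2COC[C@@H:8]2[C@H:2]1C(F)(F)F`, what sits on the reacting carbons, and which bonds are new on the product side?

As drawn, from left to right, this step is an intramolecular Diels-Alder reaction.

Start with the four carbons that gain a new bond. C6 carries a methoxy group and C2 carries a trifluoromethyl group. C5 and C8 each carry a methylene group, and those two methylene groups are joined through a single ether oxygen. The reactant is one open chain with three carbon-carbon double bonds, each drawn with its chain neighbours on opposite sides. Two of them, C6-C3 and C1-C5, form the diene, with C3 and C1 as its inner carbons. The third, C2-C8, stands at the other end of the oxygen link and is the diene's partner.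

The product is a bicyclic molecule. Two bonds form: C6-C2 joins the carbon bearing the methoxy group to the carbon bearing the trifluoromethyl group, and C5-C8 joins the two carbons that carry the link. No pair of atoms bonded in the reactant comes apart. C6-C3, C1-C5 and C2-C8 each drop to a single bond, and C3-C1 rises to a double bond.

One ring has six carbons, running C6, C3, C1, C5, C8, C2. The other has five members: C5, a methylene carbon, the oxygen, the second methylene carbon and C8. The two rings share C5-C8. The methoxy and trifluoromethyl groups now stand on neighbouring ring carbons, and C6, C5, C8 and C2 are all drawn as stereocentres.

Only the level of the energy changes: the geometries are those of B3LYP-D3(BJ)/def2-SVP; electronic energies in the gas phase are used throughout; a reaction energy is the difference between the reactant and the product, each at its lowest located minimum.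

This step's reaction energy reads -26.4 kcal/mol at M06-2X/def2-TZVP and -30.5 kcal/mol at ωB97M-V/def2-TZVP: a shift of -4.1 kcal/mol.

Among the 360 steps counted for this class, shifts run from -4.0 kcal/mol to -2.5 kcal/mol in eight cases of ten, with a median of -3.2 kcal/mol; this step, one of those counted, lies under that span.

Given a further step of the class, the class's rule gives its reaction energy at ωB97M-V/def2-TZVP as the one at M06-2X/def2-TZVP less 3.2 kcal/mol, allowing 0.8 kcal/mol, that span's farthest reach from its median; that margin is on the change of level alone.

Applied to this step, the rule turns -26.4 kcal/mol into -29.6 kcal/mol (less 3.2 kcal/mol), against -30.5 kcal/mol at ωB97M-V/def2-TZVP; 0.9 kcal/mol apart, outside the margin.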